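How high is the barrier to turning about the marked bond in each of these molecules? The answer starts at the drawing, with the bond that turns and the atoms that flank it.

The first molecule is `[c:7]1(-[c:6]2[cH:4]ccc([c:5]2F)[N+]([O-])=O)[c:1](n2ccsc2[n:2]1)[CH:8]=O`, compound P. Its moving bond, C7-C6, links carbon C7 of an imidazole ring, fused along one edge to a thiazole ring, to carbon C6 of a benzene ring. That benzene ring also carries a nitro group on the ring atom next to C5. Of the four atoms beside the axis of compound P, N2 is bare, C1 bears an acyl carbon, C4 bears a hydrogen and C5 bears a fluorine. The origin of the coordinates and energies is OrbMol v2, a neural network potential.

The second molecule is `[n:16]1[c:10](-[c:11]2[c:9](Cl)ccc[c:12]2[C:14](F)([F:15])F)[c:17]([CH2:13]N(c2ccc(C(=O)O)cc2)C)c(o1)-c1cc[nH]c1`, compound Q. Its moving bond, C10-C11, joins an isoxazole ring to a benzene ring. The isoxazole ring also carries a pyrrole ring on the carbon beside its ring oxygen, and the chain on C17 runs through a nitrogen bearing a methyl group to a benzoic acid ring. Next to the axis of compound Q, C17 bears a methylene carbon, N16 is bare, C9 bears a chlorine and C12 bears a trifluoromethyl group.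

The third molecule is `O=[C:24]([c:23]1[n:25]([n:21]c(c1)C)-[c:20]1[cH:19]c2c(cccc2)c[c:22]1CO)Nc1ccc(cc1)-c1ccccc1S(=O)(N)=O`, compound R. Here the moving bond, N25-C20, runs from a ring nitrogen of a pyrazole ring bearing a methyl group to a naphthalene ring system. Of the four atoms beside the axis of compound R, N21 is bare, C23 bears an acyl carbon, C19 bears a hydrogen and C22 bears a methylene carbon. The amide on C23 leads through its nitrogen to a benzene ring that carries a second benzene ring with a sulfonamide group, and the chain on C22 ends in a hydroxyl group.

How do the barriers rank? Each shows the passage of two joined aromatic rings through a common plane. Each turn is followed through the same points: before the turn, at the transition state, after the turn.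

Take compound P first. At the saddle point C1 of compound P faces C4 and N2 faces C5. At the saddle point the angle between the two ring planes of compound P comes to 0°; it is about 55° before the turn and about 55° after the turn. Where C1 of compound P passes C4, H8···H4 closes to 1.79 Å at the saddle point.

Compound Q follows. Going through the plane brings C17 of compound Q past C12 and N16 past C9. The twist about C10-C11 of compound Q moves from about 85° through 6° in the transition structure to about 85°. On the edge where C17 of compound Q faces C12, the closest contact at the transition state is H13···F15 at 2.05 Å. The group joined through C12-C14 of compound Q turns as well.

Compound R completes the set. Going through the plane brings C23 of compound R past C19 and N21 past C22. The twist of one ring against the other of compound R moves from about 50° through 9° in the transition state to about 45°. At the saddle point, where C23 of compound R meets C19, C24···H19 is down to 2.14 Å. C23-C24 of compound R turns as well on the way.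

Now the energies can be stated. Barriers start from the starting minimum, as gas-phase electronic energy. The calculation returns a 5.8 kcal/mol barrier for compound P. Each barrier comes from one starting conformer only. The same treatment yields a climb of 27.1 kcal/mol to the saddle point for compound Q. It also locates a saddle point 10.9 kcal/mol above the start for compound R. The barriers rise in the order compound P, compound R, compound Q.

The end points complete the account of each turn. The end minus the start of compound P is 0.0 kcal/mol, too little to call one the lower. The molecules differ in more than the groups beside the axis. The end of compound Q lies at 0.9 kcal/mol against the start, which counts as level. Each molecule has one located saddle point here, and more may exist. The end of compound R lies 8.5 kcal/mol above the start. The potential approximates ωB97M-V with def2-TZVPD.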